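`C[C:9]([CH:6]=[CH2:2])=[CH2:5].O=C1CC[CH:4]=[C:7]1Br`

Two bonds have to be made, C2-C4 and C5-C7, and no bond is broken outright. The diene `C[C:9]([CH:6]=[CH2:2])=[CH2:5]` offers its two methylene ends, C2 and C5, joined through C6 and C9, and C9 bears the methyl group. The partner `O=C1CC[CH:4]=[C:7]1Br` is a five-membered ring ketone whose ring double bond C4-C7 carries bromine on C7, the carbon next to the carbonyl group. When C2 binds to C4 and C5 binds to C7, the double bonds are redrawn. C2-C6 drops to a single bond. C9-C5 drops to a single bond. C4-C7 drops to a single bond. C6-C9 rises to a double bond. The product `C[C:9]1=[CH:6][CH2:2][C@H:4]2CCC(=O)[C@@:7]2(Br)[CH2:5]1` is a bicycle in which a new cyclohexene shares the edge C4-C7 with the cyclopentanone, and bromine stays on the ring-fusion carbon C7. At the saddle point the reacting atoms form a ring of six atoms, and the arrangement located is the exo one.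

How high is the barrier of this step, and how does the number depend on the level at which the energy is evaluated? All structures, the saddle point and the minima on both sides, were optimised at one level only, and every other level enters as a single point on them. As a convention for what comes next, the level is B3LYP-D3(BJ)/def2-SVP in the gas phase and the energies are given in electronic energy, unless something else is named; a barrier is counted from the separated molecules. At the geometry's own level the cycloaddition has a 15.1 kcal/mol barrier in electronic energy above the separated molecules at B3LYP-D3(BJ)/def2-SVP in the gas phase. It is accompanied by a reaction energy in electronic energy between the separate, relaxed molecules of the two sides at B3LYP-D3(BJ)/def2-SVP in the gas phase that comes to -44.9 kcal/mol.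

What remains when the dispersion term is left out? The answer is a 27.2 kcal/mol barrier in electronic energy above the separated molecules at B3LYP/def2-SVP//B3LYP-D3(BJ)/def2-SVP in the gas phase. Stated as a difference, at B3LYP-D3(BJ)/def2-SVP, in electronic energy, the D3(BJ) dispersion term lowers the barrier, counted from the separated molecules, by 12.2 kcal/mol.

What does another functional with the same basis set give? The calculation finds a 13.4 kcal/mol barrier in electronic energy above the separated molecules at PBE0-D3(BJ)/def2-SVP//B3LYP-D3(BJ)/def2-SVP in the gas phase. Against the geometry's own level, in electronic energy in the gas phase, the change from B3LYP-D3(BJ)/def2-SVP to PBE0-D3(BJ)/def2-SVP//B3LYP-D3(BJ)/def2-SVP lowers the barrier, counted from the separated molecules, by 1.7 kcal/mol. With the other basis set the result is a 16.6 kcal/mol barrier in electronic energy above the separated molecules at PBE0-D3(BJ)/def2-TZVP//B3LYP-D3(BJ)/def2-SVP in the gas phase. For this level, in electronic energy in the gas phase, the change from B3LYP-D3(BJ)/def2-SVP to PBE0-D3(BJ)/def2-TZVP//B3LYP-D3(BJ)/def2-SVP raises the barrier, counted from the separated molecules, by 1.6 kcal/mol.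

Two further levels remain. One of them yields a 21.5 kcal/mol barrier in electronic energy above the separated molecules at M06-2X/def2-TZVP//B3LYP-D3(BJ)/def2-SVP in the gas phase. Here in electronic energy in the gas phase, the change from B3LYP-D3(BJ)/def2-SVP to M06-2X/def2-TZVP//B3LYP-D3(BJ)/def2-SVP raises the barrier, counted from the separated molecules, by 6.4 kcal/mol. Its companion value is a reaction energy in electronic energy between the separate, relaxed molecules of the two sides at M06-2X/def2-TZVP//B3LYP-D3(BJ)/def2-SVP in the gas phase that comes to -42.4 kcal/mol. The remaining level returns a 23.4 kcal/mol barrier in electronic energy above the separated molecules at ωB97X-D/def2-TZVP//B3LYP-D3(BJ)/def2-SVP in the gas phase. In this case in electronic energy in the gas phase, the change from B3LYP-D3(BJ)/def2-SVP to ωB97X-D/def2-TZVP//B3LYP-D3(BJ)/def2-SVP raises the barrier, counted from the separated molecules, by 8.3 kcal/mol.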